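A: Read the reactant `C/[C:3](N)=[N:2]\[CH:4](N)[N:1](C)N` as drawn. N1 carries a methyl group and an amino group and is bonded to C4. C4 holds one hydrogen, an amino group and N2. N2 is doubly bonded to C3, and C3 bears a methyl group and an amino group.

B: And the product?

A: In `C[C:3](N)(/[N:2]=[CH:4]/N)[N:1](C)N` N1 has left C4 and sits on C3, with its methyl and amino groups still attached. N1-C3 forms and C4-N1 breaks. C3-N2 drops to a single bond, and C4-N2 rises to a double bond.

B: N1 moves from one end of the three-atom chain C4, N2, C3 to the other. How do the reacting atoms lie at the saddle point?

A: There N1, C4, N2 and C3 form a ring of four atoms. The saddle point and the minima on both sides of it were optimised at B3LYP-D3(BJ)/def2-SVP.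

B: Then two things are open. How high is the barrier at the level of the geometries, and what do the other levels make of these same structures?

A: The convention comes ahead of any number: what follows is electronic energy at B3LYP-D3(BJ)/def2-SVP in the gas phase wherever nothing else is named, with each barrier counted from the minimum at the reactant end of the path.

B: Take the levels one by one, please.

A: For this migration of N1, keeping the structures of the saddle point and of the minima on both sides as B3LYP-D3(BJ)/def2-SVP gave them, the barrier in electronic energy above the minimum at the reactant end of the path in the gas phase is 42.7 kcal/mol at B3LYP-D3(BJ)/def2-SVP, 43.6 kcal/mol at B3LYP/def2-SVP, 50.9 kcal/mol at M06-2X/def2-TZVP and 50.4 kcal/mol at ωB97M-V/def2-TZVP.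

B: What is the share of the dispersion term in that?

A: On this point, at B3LYP-D3(BJ)/def2-SVP, in electronic energy, the D3(BJ) dispersion term moves the barrier, counted from the minimum at the reactant end of the path, by 1.0 kcal/mol, which counts as about the same.

B: Now the reaction energies, in the same order of levels.

A: The geometries' own level yields a 2.3 kcal/mol reaction energy in electronic energy between the minima at the two ends of the path at B3LYP-D3(BJ)/def2-SVP in the gas phase. Next stands a 2.9 kcal/mol reaction energy in electronic energy between the minima at the two ends of the path at B3LYP/def2-SVP//B3LYP-D3(BJ)/def2-SVP in the gas phase. The third entry is a 1.4 kcal/mol reaction energy in electronic energy between the minima at the two ends of the path at M06-2X/def2-TZVP//B3LYP-D3(BJ)/def2-SVP in the gas phase, and the fourth is a 1.3 kcal/mol reaction energy in electronic energy between the minima at the two ends of the path at ωB97M-V/def2-TZVP//B3LYP-D3(BJ)/def2-SVP in the gas phase.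

B: Which shifts of the barrier against the geometries' own level remain to be told?

A: Two of them. As to one, in electronic energy in the gas phase, the change from B3LYP-D3(BJ)/def2-SVP to M06-2X/def2-TZVP//B3LYP-D3(BJ)/def2-SVP raises the barrier, counted from the minimum at the reactant end of the path, by 8.2 kcal/mol. As to the other, in electronic energy in the gas phase, the change from B3LYP-D3(BJ)/def2-SVP to ωB97M-V/def2-TZVP//B3LYP-D3(BJ)/def2-SVP raises the barrier, counted from the minimum at the reactant end of the path, by 7.7 kcal/mol.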